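`C1CC1[C:3](C1CC1)=[CH:4][CH2:6][N:5]=[N+:8]=[N-:1]`

What changes along with the barrier when the groups on C3 of this azide are varied?

Let us begin at the one position that varies. C3 is the alkene carbon that is bonded to C4 and carries two identical groups in each member, and four groups are tried there: cyclopropyl, methoxymethyl, ethyl and 1,3-dioxolan-2-yl. Take the cyclopropyl member, drawn with its labels: `C1CC1[C:3](C1CC1)=[CH:4][CH2:6][N:5]=[N+:8]=[N-:1]>>C1CC1[C:3](C1CC1)([N:1]=[N+:8]=[N-:5])[CH:4]=[CH2:6]`. The other three reactants are the methoxymethyl member `COCC(=CCN=[N+]=[N-])COC`, the ethyl member `CCC(=CCN=[N+]=[N-])CC` and the 1,3-dioxolan-2-yl member `[N-]=[N+]=NCC=C(C1OCCO1)C1OCCO1`.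

Now read what all four share, because the same labelled atoms take part in every member. In the reactant, N5 is bonded to C6, and the azide chain runs from N5 through N8 to the terminal nitrogen N1. N5-C6 breaks. N1-C3 forms, a new bond from the other end of the azide. C4-C3 drops to a single bond, and C6-C4 rises to a double bond. Look at the formal charges as well: N8 bears the plus charge on both sides, while the minus charge stands on N1 in the reactant and on N5 in the product. In the product, C3 is bonded to N1, to C4 and to its two groups, and C6 has become a methylene end.

Where does the difference sit? Each varied group is bonded directly to C3, the atom that takes up the new bond. C6, the atom that gives up its nitrogen, bears none of them. No bond inside the groups forms or breaks as drawn. In all four members, the atom joined to C3 is a carbon. From there, the members can be sorted in two ways. The cyclopropyl group is a ring of three atoms and the 1,3-dioxolan-2-yl group is a ring of five, whereas ethyl and methoxymethyl are open chains. Alternatively, ethyl and cyclopropyl contain only carbon and hydrogen, while methoxymethyl and 1,3-dioxolan-2-yl contain oxygen. Each methoxymethyl group has one oxygen on the carbon joined to C3, and each 1,3-dioxolan-2-yl group has two oxygens on that carbon.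

So the open questions are these. How high is each barrier? Does the energy of the whole step vary along with it? What do the two reacting bonds look like at the transition state?

Before any energy, the convention: barriers are counted from the reactant at its lowest located minimum; unless something else is named they are given in electronic energy, in the gas phase, at ωB97M-V/def2-TZVP//B3LYP-D3(BJ)/def2-SVP. In the calculation, the four members line up in rising order of the barrier in electronic energy above the reactant at its lowest located minimum at ωB97M-V/def2-TZVP//B3LYP-D3(BJ)/def2-SVP in the gas phase: the ethyl member, 25.0 kcal/mol; the methoxymethyl member, 26.1 kcal/mol, and the cyclopropyl member, 26.4 kcal/mol, and the 1,3-dioxolan-2-yl member, 26.8 kcal/mol, about the same. Those values span a range of 1.8 kcal/mol between the lowest and the highest value of the barrier in electronic energy above the reactant at its lowest located minimum at ωB97M-V/def2-TZVP//B3LYP-D3(BJ)/def2-SVP in the gas phase in the series.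

Next, compare the two ends of the step, reactant and product. The calculation arranges the members in rising order of the reaction energy in electronic energy between the separate, relaxed molecules of the two sides at ωB97M-V/def2-TZVP//B3LYP-D3(BJ)/def2-SVP in the gas phase: the 1,3-dioxolan-2-yl member, -1.8 kcal/mol, and the ethyl member, -1.7 kcal/mol, and the methoxymethyl member, -1.4 kcal/mol, about the same; the cyclopropyl member, 0.2 kcal/mol.

Now go to the transition state, and take one distance at a time. For the bond that forms, the optimised structures give in rising order of the length of N1-C3 at the transition state: the 1,3-dioxolan-2-yl member, 2.13 Å, and the methoxymethyl member, 2.14 Å, about the same; the ethyl member, 2.20 Å, and the cyclopropyl member, 2.22 Å, about the same. For the bond that breaks, they give in rising order of the length of N5-C6 at the transition state: the 1,3-dioxolan-2-yl member, 2.09 Å; the methoxymethyl member, 2.13 Å, and the ethyl member, 2.14 Å, about the same; the cyclopropyl member, 2.25 Å.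

Distances are one measure of progress, and bond orders are another: the bond orders are of Wiberg's kind, in the IAO basis, at B3LYP-D3(BJ)/def2-SVP. Where on the path does the saddle point stand? The transition state is central in all four members.

How evenly do the two bonds change? The computed values start with a synchronicity of 0.61 at the transition state of the cyclopropyl member and a synchronicity of 0.67 at the transition state of the ethyl member. Next come a synchronicity of 0.71 at the transition state of the methoxymethyl member and a synchronicity of 0.73 at the transition state of the 1,3-dioxolan-2-yl member.

Which of the two bonds has come further in each member? Begin with the group of two ethyl chains: N5-C6 is further along than N1-C3 at the transition state of the ethyl member. The two other members with a stated answer read alike in form: at the transition state of the cyclopropyl member, N5-C6 is further along than N1-C3, and at the transition state of the methoxymethyl member, N1-C3 is less advanced than N5-C6. What of the remaining group? N1-C3 at the transition state of the 1,3-dioxolan-2-yl member, 2.13 Å, is longer than N5-C6, 2.09 Å.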